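A: The forecaster saw two drawn structures, `CC1=C(N)NC(=O)C1` and `[H]/N=C(\N)C1(C)CC1=O`, the list of bonds that change, and the method. It saw no energy and no geometry of the saddle point.

B: What do the drawings alone say?

A: With labels the step is `C[C:1]1=[C:7](N)[NH:6][C:4](=O)C1>>[H]/[N:6]=[C:7](\N)[C:1]1(C)C[C:4]1=O`. The reactant is a ring of five atoms in which the carbonyl carbon C4 is bonded to the ring nitrogen N6. In the product, C4 sits in a ring of three atoms with C1 and the methylene carbon. C4-C1 forms and N6-C4 breaks. The reacting atoms C1, C7, N6 and C4 make a ring of four.

B: How did the forecaster get from there to a barrier?

A: The forecaster reasoned that C1 attacks C4 while the amide bond gives way. It thought that the amino group on C7 would help that attack, and that N6 could take up the electron pair. The forecaster judged the product to be much poorer in energy than the reactant, since it expected the delocalised system to be given up for a carbonyl group in a three-membered ring. The forecaster concluded that the transition state should lie late. It expected the new bond to be fairly short there and the old one considerably stretched. To the forecaster, carrying C4 across the ring while conjugation is given up should make the barrier very high.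

B: Begin with the geometry. Where is the new bond at the saddle point?

A: The calculation gives C4-C1 at 1.80 Å at the transition state, against C4-C1 at 1.49 Å at the product end of the path. On this length: the blind forecast of 1.90 Å for C4-C1 at the transition state came out 0.10 Å too long, which counts as a hit.

B: And the amide bond?

A: The calculation starts from N6-C4 at 1.39 Å at the reactant end of the path and arrives at N6-C4 at 2.09 Å at the transition state. On this length: the forecast of 2.10 Å for N6-C4 came out 0.01 Å too long, which counts as a hit.

B: How far have the two bonds come in bond order?

A: A word on the scheme: the bond orders are of Wiberg's kind, in the IAO basis and the charges are IAO charges, at B3LYP-D3(BJ)/def2-SVP. By that count, C4-C1 stands at 56% of its change in bond order at the transition state, and N6-C4 stands at 74% of its change in bond order. The calculation adds that on average the two forming and breaking bonds stand at 65% of their change in bond order. On the position of the saddle point: the blind forecast that the transition state would be late holds: the saddle point is late.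

B: Is there a stop along the way?

A: According to the calculation, the path runs in one stage, and the saddle point has a single imaginary frequency of 525i cm-1.

B: Then the energies. By which convention?

A: The convention is this: unless something else is named, an energy here is an electronic energy at M06-2X/def2-TZVP on geometries from B3LYP-D3(BJ)/def2-SVP in the gas phase, and a barrier is counted from the minimum at the reactant end of the path. Between the two ends the calculation gives a reaction energy of 41.1 kcal/mol in electronic energy between the minima at the two ends of the path at M06-2X/def2-TZVP//B3LYP-D3(BJ)/def2-SVP in the gas phase.

B: How high is the saddle point?

A: The calculation gives a barrier in electronic energy above the minimum at the reactant end of the path at M06-2X/def2-TZVP//B3LYP-D3(BJ)/def2-SVP in the gas phase that comes to 64.3 kcal/mol. On the barrier: the blind forecast of 57.0 kcal/mol for the barrier in electronic energy above the minimum at the reactant end of the path at M06-2X/def2-TZVP//B3LYP-D3(BJ)/def2-SVP in the gas phase came out 7.3 kcal/mol too low.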